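`FC(F)(F)[C:1]#[N+:9][O-:7].CC(=O)/[CH:8]=[CH:5]/C(F)(F)F>>CC(=O)[C@@H:8]1[O:7][N:9]=[C:1](C(F)(F)F)[C@H:5]1C(F)(F)F`

`FC(F)(F)[C:1]#[N+:9][O-:7].CC(=O)/[CH:8]=[CH:5]/Cl>>CC(=O)[C@H:8]1[O:7][N:9]=[C:1](C(F)(F)F)[C@@H:5]1Cl`

The two reactions shown share their class: either one, taken from left to right as drawn, is a 1,3-dipolar cycloaddition of a nitrile oxide to an alkene.

The trifluoromethyl member and the chloro member share one left-hand molecule. In it, C1 carries a trifluoromethyl group and is triple-bonded to N9; N9 has the formal plus charge and is bonded to O7, which has the formal minus charge. The second left-hand molecule in each member is an alkene with a C5-C8 double bond and an acetyl group on C8.

Each right-hand side is one molecule, built around a five-membered ring of O7, N9, C1, C5 and C8. It has two bonds that the left-hand side lacks: C1-C5 forms and O7-C8 forms. C5-C8 drops to a single bond. C1-N9, triple on the left-hand side, is double on the right-hand side. No bond is gone outright, and neither are any atoms; what disappears is the pair of formal charges.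

The one change is the group on C5: a trifluoromethyl group in the trifluoromethyl member, a chlorine atom in the chloro member. On the left-hand side it stands directly on the alkene carbon that does not carry the acetyl group. On the right-hand side it stands on the ring carbon between C1 and C8. So on both sides it sits on an atom whose bonds change, and it is next to C1 and C8 on the right-hand side.

Right-hand side less left-hand side, taken between the separate, relaxed molecules of the two sides: that is either member's reaction energy; in the solvent model no structure is relaxed again: reactants and products stand as optimised in the gas phase; what is compared throughout is the electronic reaction energy at B3LYP-D3(BJ)/def2-SVP; lower means further towards the negative; at 1.0 kcal/mol or less apart, two reaction energies are too close to call.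

In the gas phase, -48.3 kcal/mol is computed as the reaction energy of the trifluoromethyl member, -44.5 kcal/mol as that of the chloro member; the difference comes to 3.8 kcal/mol, and the lower value belongs to the trifluoromethyl member.

Taken in a conductor-like polarizable continuum model of toluene, the reaction energy is -48.3 kcal/mol in the trifluoromethyl member's case and -44.8 kcal/mol in the chloro member's; the difference comes to 3.5 kcal/mol, and the lower value belongs to the trifluoromethyl member.

On paper, the chloro member's reaction forwards and the trifluoromethyl member's backwards add up to an exchange, whose energy is the chloro member's reaction energy less the trifluoromethyl member's.

As the medium changes, the trifluoromethyl member's reaction energy shifts by 0.0 kcal/mol, the chloro member's by -0.3 kcal/mol; with its sign, the difference is +3.8 kcal/mol before and +3.5 kcal/mol after the change, 0.3 kcal/mol apart.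

From 961 reactions of this class 865 pairs were formed and counted: 0.3 kcal/mol is the median size of a difference's change, 0.4 kcal/mol that of a reaction energy's shift; in eight pairs out of ten the change is 0.7 kcal/mol or less; of 624 pairs with a lower member in the gas phase, that member is still the lower in the conductor-like model of toluene in 589, the other one in none, and the call is too close in 35; this pair was itself counted.

Given a further pair from this class, the difference in the conductor-like model of toluene can be put equal to the one in the gas phase, a rule that is off by 0.7 kcal/mol or less eight times out of ten; the lower member stays the lower in 589 of 624 pairs that can be ranked; one reaction energy alone shifts by 0.4 kcal/mol in the median, more than the 0.3 kcal/mol of a difference but short of double; the 0.7 kcal/mol reflects how the differences scatter, not how accurate the continuum model is.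

Carried over unchanged, this pair's difference would be off by 0.3 kcal/mol, within the 0.7 kcal/mol allowed; the trifluoromethyl member stays the lower member, in the gas phase and in the conductor-like model of toluene.

How often such an estimate holds was counted on some computed cases of the class; for further cases it may hold less often.

With the geometries unchanged, a better level, ωB97M-V/def2-TZVP, gives gas-phase reaction energies of -54.5 kcal/mol for the trifluoromethyl member and -51.9 kcal/mol for the chloro member.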